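`COc1ccc(CC[S@@H+:1][SiH2-:9])cc1`

What does moving the methoxy group from one ring position to another do to the transfer of H1 from S1 to Si9? The bonds to name are Si9-H1 and S1-H1, in `COc1ccc(CC[S@@H+:1][SiH2-:9])cc1>>COc1ccc(CC[S:1][SiH3:9])cc1` for the 4-methoxyphenyl member and in `COc1cccc(CC[S@@H+:1][SiH2-:9])c1>>COc1cccc(CC[S:1][SiH3:9])c1` for the 3-methoxyphenyl member. Si9-H1 forms and S1-H1 breaks in the same step. The one change is the place of the methoxy group on the benzene ring: para to the side chain in the 4-methoxyphenyl member, meta to it in the 3-methoxyphenyl member. The group sits remote from the reacting atoms: the ring and two methylene carbons lie between it and S1, and it stands neither on an atom that gains or loses a bond nor next to one. Does the barrier respond to a change at that distance? How far has each bond come at the transition state, and where does the step end?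

For the energies, unless something else is named, barriers are counted from the reactant at its lowest located minimum and given in electronic energy, in the gas phase, at ωB97M-V/def2-TZVP//B3LYP-D3(BJ)/def2-SVP. On the barrier itself, going from the 3-methoxyphenyl member to the 4-methoxyphenyl member raises the barrier in electronic energy above the reactant at its lowest located minimum at ωB97M-V/def2-TZVP//B3LYP-D3(BJ)/def2-SVP in the gas phase by 1.3 kcal/mol, from 20.7 kcal/mol to 22.0 kcal/mol.

For the progress of the bonds, bond orders are Wiberg bond orders in the IAO basis, at B3LYP-D3(BJ)/def2-SVP. S1 carries the side chain, and the bond to ask about next is S1-H1, then Si9-H1. How do these two bonds stand against each other in the 4-methoxyphenyl member? At the transition state of the 4-methoxyphenyl member, S1-H1 and Si9-H1 are about equally far along. Turning to the second member, S1-H1 and Si9-H1 are about equally far along at the transition state of the 3-methoxyphenyl member. Set side by side, the two members are about the same in the Si9-H1 distance, the S1-H1 distance, the mean share of their change in bond order that the two forming and breaking bonds have made and the synchronicity, all at the transition state. As for the place of the saddle point on the path, the transition state is late in both members.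

The step ends at `COc1ccc(CC[S:1][SiH3:9])cc1` and `COc1cccc(CC[S:1][SiH3:9])c1`, with the former H1 on Si9. For these two ends, the reaction energy in electronic energy between the reactant and the product, each at its lowest located minimum at ωB97M-V/def2-TZVP//B3LYP-D3(BJ)/def2-SVP in the gas phase for the 4-methoxyphenyl member, -43.5 kcal/mol, is higher than that for the 3-methoxyphenyl member, -44.8 kcal/mol. A second pair of barriers belongs beside the first: the barrier in electronic energy above the reactant at its lowest located minimum at B3LYP-D3(BJ)/def2-SVP in the gas phase for the 4-methoxyphenyl member, 17.9 kcal/mol, is higher than that for the 3-methoxyphenyl member, 16.1 kcal/mol.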